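Read `FC(F)(F)[C:3]#[N+:4][O-:8].C/[CH:9]=[N:7]/c1ccc(F)cc1>>C[C@H:9]1[O:8][N:4]=[C:3](C(F)(F)F)[N:7]1c1ccc(F)cc1` for the bonds to make: C3-N7 and O8-C9 are the two new ones. Nothing is drawn as broken outright. C3-N4 is drawn triple on the left and double on the right, and N7-C9 drops to a single bond. On the left, N4 carries the formal positive charge and O8 the formal negative one. C3 bears the trifluoromethyl group, and N7 bears the fluorophenyl ring. C9 bears the methyl group and a hydrogen. The step drawn here, read from left to right, is a 1,3-dipolar cycloaddition of a nitrile oxide to an imine. In the product, C9, O8, N4, C3 and N7 make up a five-membered ring, and C9 is a ring carbon bonded to O8 and N7.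

A synthetic chemist wants two figures from this step: what it costs to reach the top, and what comes out at the end. How high is the saddle point, and how much does that figure change with the level chosen? What energy does the whole step give?

The saddle point, where the reacting atoms form a ring of five atoms, was optimised at B3LYP-D3(BJ)/def2-SVP, as were the minima on both sides. Each other level here is a single point on those geometries. The level is B3LYP-D3(BJ)/def2-SVP in the gas phase and the energies are given in electronic energy, unless something else is named; a barrier is counted from the separated molecules. The climb to the saddle point comes out as a barrier in electronic energy above the separated molecules at B3LYP-D3(BJ)/def2-SVP in the gas phase that comes to 2.2 kcal/mol. For the whole step, the calculation has a reaction energy of -42.8 kcal/mol in electronic energy between the separate, relaxed molecules of the two sides at B3LYP-D3(BJ)/def2-SVP in the gas phase.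

What does M06-2X/6-31G(d) make of the same structures? On those geometries, the climb comes out as a barrier in electronic energy above the separated molecules at M06-2X/6-31G(d)//B3LYP-D3(BJ)/def2-SVP in the gas phase that comes to 4.8 kcal/mol. Put as a shift, going from B3LYP-D3(BJ)/def2-SVP to M06-2X/6-31G(d)//B3LYP-D3(BJ)/def2-SVP, in electronic energy in the gas phase, raises the barrier, counted from the separated molecules, by 2.6 kcal/mol. The whole step now stands at a reaction energy of -51.5 kcal/mol in electronic energy between the separate, relaxed molecules of the two sides at M06-2X/6-31G(d)//B3LYP-D3(BJ)/def2-SVP in the gas phase.

Next comes ωB97X-D/def2-TZVP, again on those structures. The climb here is a barrier in electronic energy above the separated molecules at ωB97X-D/def2-TZVP//B3LYP-D3(BJ)/def2-SVP in the gas phase that comes to 9.4 kcal/mol. As a shift, going from B3LYP-D3(BJ)/def2-SVP to ωB97X-D/def2-TZVP//B3LYP-D3(BJ)/def2-SVP, in electronic energy in the gas phase, raises the barrier, counted from the separated molecules, by 7.2 kcal/mol. For the whole step, the same geometries yield a reaction energy of -42.6 kcal/mol in electronic energy between the separate, relaxed molecules of the two sides at ωB97X-D/def2-TZVP//B3LYP-D3(BJ)/def2-SVP in the gas phase.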